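`C[N:10]1[C:7](=[O:2])[C:6](=[O:4])[CH:9]=[C:8]1c1ccc(Br)cc1`

Start with what you can read off the drawing. You are looking at a five-membered ring with one nitrogen in it. N10 carries a methyl group and is bonded to C7 and C8. C7 bears O2, its neighbour C6 bears O4, and so two carbonyl carbons stand side by side. C9 carries a hydrogen, and C8 carries the bromophenyl group. Here is the whole step as drawn: `C[N:10]1[C:7](=[O:2])[C:6](=[O:4])[CH:9]=[C:8]1c1ccc(Br)cc1>>C/[N:10]=[C:8](\c1ccc(Br)cc1)[CH:9]=[C:6]=[O:4].[C-:7]#[O+:2]`. As drawn, from left to right, this step is a loss of carbon monoxide from a pyrrole-2,3-dione to an imidoylketene.

Which bonds have to change? Two bonds break, N10-C7 and C7-C6, and C7 departs with O2 as carbon monoxide. In the organic product N10-C8 rises to a double bond, C6-C9 rises to a double bond, and C9-C8 drops to a single bond; in the carbon monoxide C7-O2 rises to a triple bond.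

What would you expect from these structures? The forecaster reasoned that C7-C6 would be a weak link between two carbonyl carbons. It expected N10-C7 to be stiffer as an amide bond, so C7-C6 should change ahead of N10-C7. The forecaster pictured two stages across one transition state, with N10-C7 giving way in a second phase. It judged that the transition state would be central, with one bond largely gone and the other still in place. The forecaster reasoned that forming carbon monoxide would lower the cost, while two sigma bonds breaking with limited compensation at the saddle should keep the barrier up.

Now follow the path from the reactant end. For the energies along it, barriers are counted from the minimum at the reactant end of the path; unless something else is named they are given in electronic energy, in the gas phase, at B3LYP-D3(BJ)/def2-SVP. The charges are IAO charges and the bond orders are of Wiberg's kind, in the IAO basis. In the calculation, look at N10-C7 and C7-C6: 2% into the stretch of the path in which the bonds change, the electronic energy at B3LYP-D3(BJ)/def2-SVP in the gas phase stands at 8.8 kcal/mol above the minimum at the reactant end of the path; N10-C7 is 1.42 Å long (bond order 1.07), C7-C6 is 1.72 Å long (0.78).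

Where does the transition state lie? The transition state lies at 57% of the stretch of the path in which the bonds change. The blind forecast that the transition state would be central does not hold: judged by how far the bond changes have come, the transition state is late.

How high is that saddle point? The climb to it comes out in the calculation as a 45.2 kcal/mol barrier in electronic energy above the minimum at the reactant end of the path at B3LYP-D3(BJ)/def2-SVP in the gas phase. Beside it stands a 43.1 kcal/mol barrier in electronic energy above the minimum at the reactant end of the path at ωB97M-V/def2-TZVP//B3LYP-D3(BJ)/def2-SVP in the gas phase. As to the height, the blind forecast of 34.0 kcal/mol for the barrier in electronic energy above the minimum at the reactant end of the path at B3LYP-D3(BJ)/def2-SVP in the gas phase came out 11.2 kcal/mol too low.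

Do N10-C7 and C7-C6 change together or one after the other? The blind forecast that C7-C6 would change before N10-C7 along the path stays open: the calculation does not settle it. N10-C7 reaches half of its change at 38% of the stretch of the path in which the bonds change; C7-C6 reaches half of its change at 40% of that stretch. On the shape of the path, the blind forecast that the path would run in two stages does not hold: the path runs in one stage.

Now look again at C7-C6 and N10-C7: 98% into the stretch of the path in which the bonds change, the electronic energy at B3LYP-D3(BJ)/def2-SVP in the gas phase stands at 41.4 kcal/mol above the minimum at the reactant end of the path; N10-C7 is 2.49 Å long (bond order 0.12), C7-C6 is 2.83 Å long (0.03). The point at 98% of that stretch is not the path's end: its energy stands 3.5 kcal/mol above the minimum at the product end of the path. The calculation gives a 37.9 kcal/mol reaction energy in electronic energy between the minima at the two ends of the path at B3LYP-D3(BJ)/def2-SVP in the gas phase. B3LYP-D3(BJ)/def2-SVP puts this step's reaction energy too high: on the same geometries ωB97M-V/def2-TZVP gives +28.7 kcal/mol.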